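What could the forecaster see, and what stayed hidden from it? It saw the step as drawn, `N#CC[C:2]1=[CH:8][CH2:1][C:6](=O)[O:7][C@H:4]1c1ccccc1>>N#CC/[C:2]([CH:8]=[CH2:1])=[CH:4]\c1ccccc1.O=[C:6]=[O:7]`, and it was told which bonds change. Every number of the calculation stayed hidden from it.

What do the structures themselves show? The reactant holds a ring of six atoms: C2, C8, C1, C6, O7 and C4. A double bond joins C2 and C8. C1 is a methylene group bonded to the carbonyl carbon C6, O7 links C6 to C4, C4 carries the phenyl group and C2 carries the cyanomethyl group. C1-C6 and C4-O7 break, so C6 leaves with its two oxygens as carbon dioxide. In the drawn products C1-C8 and C2-C4 are double bonds, O7-C6 rises to a double bond, and C8-C2 drops to a single bond.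

As drawn, from left to right, this step is a retro-hetero-Diels-Alder loss of carbon dioxide from a 3,6-dihydro-2-pyranone to a diene.

What should such a step cost? The forecaster thought that a very stable carbon dioxide and a diene conjugated with the phenyl ring would help the step, but it reasoned that two sigma bonds breaking in one step with little ionic assistance would still be costly.

Which bond should stretch the further? The forecaster reasoned that stretching C4-O7 would build partial positive character at a benzylic position and partial negative character on the ester oxygen. The forecaster concluded that this bond could lengthen cheaply. The forecaster expected C1-C6 to stretch less, with a plain methylene at C1 and no stabilizing group on it.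

Where on the path should the saddle point lie? The forecaster reasoned that the fragmentation would be uphill in electronic energy. The forecaster concluded that the transition state should be late, past the midpoint, with both bonds stretched and the carbon-oxygen bond the longer of the two.

How long are the breaking bonds at the saddle point? The bond to the methylene group runs from C1-C6 at 1.52 Å at the reactant end of the path to C1-C6 at 1.75 Å at the transition state. The forecast of 2.15 Å for C1-C6 is 0.40 Å longer than the calculated value.

The bond to the ring oxygen runs from C4-O7 at 1.43 Å at the reactant end of the path to C4-O7 at 2.20 Å at the transition state. The forecast of 2.30 Å for C4-O7 is 0.10 Å longer than the calculated value and counts as a hit.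

What motion does the saddle point carry? The optimised structure has a single imaginary frequency of 465i cm-1, and of the stretching of the two breaking bonds in the imaginary mode, C1-C6 makes up 67%.

How high is the climb? Energies are given in electronic energy at ωB97M-V/def2-TZVP//B3LYP-D3(BJ)/def2-SVP in the gas phase, unless something else is named, and a barrier is counted from the minimum at the reactant end of the path. The calculation gives a barrier of 40.9 kcal/mol in electronic energy above the minimum at the reactant end of the path at ωB97M-V/def2-TZVP//B3LYP-D3(BJ)/def2-SVP in the gas phase. The blind forecast of 42.0 kcal/mol for the barrier in electronic energy above the minimum at the reactant end of the path at ωB97M-V/def2-TZVP//B3LYP-D3(BJ)/def2-SVP in the gas phase lies 1.1 kcal/mol over the calculated value and counts as a hit.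

And the energy of the whole step? The step closes with a reaction energy of -2.7 kcal/mol in electronic energy between the minima at the two ends of the path at ωB97M-V/def2-TZVP//B3LYP-D3(BJ)/def2-SVP in the gas phase.

Where on the path, then, does the saddle point stand? The charges are IAO charges and the bond orders are of Wiberg's kind, in the IAO basis, at B3LYP-D3(BJ)/def2-SVP. The two breaking bonds appear as C1-C6 with a bond order of 0.63 at the transition state and C4-O7 with a bond order of 0.25. Around the ring the optimised structure has C1-C8 with a bond order of 1.28, C2-C4 with a bond order of 1.36 and C8-C2 with a bond order of 1.45. At the departing carbon stands O7-C6 with a bond order of 1.50.

C1-C6 stands at 34% of its change in bond order, and C4-O7 stands at 72% of its change in bond order. Along the path the bonds change in one stage, and along the path C1-C6 lags behind C4-O7. On average the two breaking bonds stand at 53% of their change in bond order at the transition state. The blind forecast that the transition state would be late does not hold: the saddle point is central.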